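Which bonds have to be made and which have to be broken in `C[Si](C)(C)[C:7](C)=[N+:6]=[N-:1].Br[C:4]#[CH:5]>>C[Si](C)(C)[C@:7]1(C)[N:6]=[N:1][C:4](Br)=[CH:5]1`? Two bonds form, C7-C5 and N1-C4, and no bond breaks outright. The remaining changes lie in bonds that survive. C7-N6 is a double bond in the diazo compound and drops to a single bond. C5-C4 is the triple bond of bromoacetylene and drops to a double bond.

What does each reactant bring to these bonds? The diazo compound offers a chain of three atoms, C7, N6 and N1. C7 carries a methyl group and a trimethylsilyl group, N6 bears the formal positive charge and N1 the formal negative charge. Bromoacetylene offers two atoms, C4 with the bromine and C5 with the hydrogen.

Which end meets which? C7 is joined to C5, the carbon with the hydrogen, and N1 is joined to C4, the carbon with the bromine. The two ends of the chain thus close onto the two carbons of the triple bond, and the drawn product holds a ring of C7, N6, N1, C4 and C5.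

What does that ring look like as drawn? C7 now bears four different neighbours, the methyl group, the trimethylsilyl group, N6 and C5, and it is a stereocentre. The bromine stays on C4 and the hydrogen on C5, at either end of the ring's carbon-carbon double bond. N6-N1 is drawn as a double bond on both sides of the arrow, and the product carries no formal charges.

How many transition states lie between the two sides? The reaction is one step with one transition state, and at it the reacting atoms form a ring of five atoms.

How high is that pass? No structure was relaxed in a solvent: each number there rests on single points at the gas-phase geometries and is set against the gas phase; energies are electronic, at B3LYP-D3(BJ)/def2-SVP, the barrier counted from the complex of the two partners; 0.5 kcal/mol or less counts as about the same. The calculation finds a barrier of 14.7 kcal/mol in the gas phase for the passage through this transition state.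

With the conductor-like model, acetonitrile lowers the barrier by 0.3 kcal/mol; toluene lowers it by 0.1 kcal/mol: both count as about the same as in the gas phase. With SMD, acetonitrile lowers the barrier by 1.2 kcal/mol; toluene lowers it by 0.9 kcal/mol. The two continuum models part most for acetonitrile: SMD gives a barrier 0.9 kcal/mol lower than the conductor-like model.

By charge is meant the IAO charge. The labelled atoms are C7, which carries the methyl and trimethylsilyl groups, the two nitrogens N6 and N1, and the two carbons C4 and C5 of the triple bond; at them C7-C5 and N1-C4 form, C7-N6 drops to a single bond and C5-C4 drops to a double bond. Signs aside, the labelled atoms bear 0.21 e less charge at the transition state than at the reactant end of the path. Take 100 steps computed alike whose labelled atoms bear over 0.10 e less charge, signs aside, at the transition state: acetonitrile in the conductor-like model lowers the barrier in 31 of them, leaves it about the same in 35 and raises it in 34; this step is among the 35 with about the same barrier; in SMD acetonitrile lowers this step's barrier.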